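Let us start with what stands on the board. In `C[C:3](C(F)F)=[CH2:9]` the double bond runs between C3 and C9: C3 carries a methyl group and a difluoromethyl group, C9 is a methylene end, and the two fluorines sit on the carbon next to C3. In `CC(C)[C:6](=[O:8])[O:10][OH:4]` C6 carries an isopropyl group and the doubly bonded O8, and a chain runs from C6 through O10 and O4 to H4.

We write the whole step out: `C[C:3](C(F)F)=[CH2:9].CC(C)[C:6](=[O:8])[O:10][OH:4]>>C[C@@:3]1(C(F)F)[CH2:9][O:4]1.CC(C)[C:6]([OH:8])=[O:10]`.

As drawn, from left to right, this step is an epoxidation of an alkene by a peracid (the Prilezhaev reaction).

Reading the two sides against each other, O4 leaves O10 and ends up bonded to both C3 and C9, and H4 moves from O4 to O8. Three bonds form: C9-O4, C3-O4 and H4-O8. Two break: O4-H4 and O4-O10. On the drawing, C9-C3 drops to a single bond, C6-O8 drops to a single bond and O10-C6 rises to a double bond. C3 keeps its methyl and difluoromethyl groups, and the isopropyl group stays on C6.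

We fix our conventions now. The level here is B3LYP-D3(BJ)/def2-SVP in the gas phase and the kind of energy electronic energy, save where another is named; a barrier is measured from the complex of the two partners. Charges are IAO charges and bond orders are Wiberg bond orders in the IAO basis.

We follow the path from the reactant end. Where does the transition state lie? 43% of the stretch of the path in which the bonds change lies before the transition state. Judged by how far the bond changes have come at the transition state, 30% on average (under 40% early, over 60% late), the transition state is early; the per cent of the stretch says where it lies on the way, which is another measure. The calculation gives a barrier of 23.1 kcal/mol above the complex of the two partners, in electronic energy at B3LYP-D3(BJ)/def2-SVP in the gas phase. Right beside it we write a barrier of 31.5 kcal/mol above the complex of the two partners, in electronic energy at ωB97M-V/def2-TZVP//B3LYP-D3(BJ)/def2-SVP in the gas phase.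

O4 has two new partners to compare. How do the two new bonds at O4, C9-O4 and C3-O4, stand against each other? At the transition state, C9-O4 and C3-O4 are about equally far along.

Our eye stays on O4, with C9-O4, C3-O4, O4-H4 and O4-O10 all in view. 51% of the way along the stretch of the path in which the bonds change the electronic energy at B3LYP-D3(BJ)/def2-SVP in the gas phase lies 22.5 kcal/mol above the complex of the two partners; C9-O4 measures 1.96 Å (bond order 0.44), C3-O4 measures 1.99 Å (0.37), H4-O8 measures 1.53 Å (0.21), O4-H4 measures 1.04 Å (0.65), O4-O10 measures 1.93 Å (0.41).

Now we set O4-O10 against the two bonds to H4. Do they change together or one after the other? Along the path O4-O10 changes before H4-O8. Along the path O4-H4 lags behind O4-O10. And how do O4-H4 and H4-O8 run against each other? Along the path H4-O8 and O4-H4 change together. The path has a single stage.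

We close on H4 and its two oxygens, O4 and O8. 98% of the way along the stretch of the path in which the bonds change the electronic energy at B3LYP-D3(BJ)/def2-SVP in the gas phase lies 24.0 kcal/mol below the complex of the two partners; C9-O4 measures 1.55 Å (bond order 0.89), C3-O4 measures 1.61 Å (0.81), H4-O8 measures 1.00 Å (0.70), O4-H4 measures 1.59 Å (0.15), O4-O10 measures 2.29 Å (0.03). At 98% of that stretch the path is not yet at its end: the energy there lies 26.2 kcal/mol above the minimum at the product end of the path. The calculation gives a reaction energy of -50.2 kcal/mol between the minima at the two ends of the path, in electronic energy at B3LYP-D3(BJ)/def2-SVP in the gas phase.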